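`FC(F)(F)[C:1]#[CH:3].Cl[B:6](Cl)[Cl:2]>>FC(F)(F)/[C:1](=[CH:3]/[Cl:2])[B:6](Cl)Cl` is the trifluoromethyl member, `CC(C)[C:1]#[CH:3].Cl[B:6](Cl)[Cl:2]>>CC(C)/[C:1](=[CH:3]/[Cl:2])[B:6](Cl)Cl` the isopropyl member. Taken from left to right as drawn, each of the two reactions is a haloboration of an alkyne, boron and the halogen adding to one side over four centres.

Same in both: one molecule on the left, `Cl[B:6](Cl)[Cl:2]`, with B6 carrying three chlorine atoms, Cl2 among them. Beside it stands a terminal alkyne, C1 triple-bonded to C3, with a hydrogen on C3. For the trifluoromethyl member that alkyne is `FC(F)(F)[C:1]#[CH:3]`, for the isopropyl member `CC(C)[C:1]#[CH:3]`. The right-hand side of each reaction is one molecule, an alkene: `FC(F)(F)/[C:1](=[CH:3]/[Cl:2])[B:6](Cl)Cl` for the trifluoromethyl member, `CC(C)/[C:1](=[CH:3]/[Cl:2])[B:6](Cl)Cl` for the isopropyl member. Bond bookkeeping, once for both: C1-B6 and C3-Cl2 are new on the right, and B6-Cl2 is gone. C1-C3 is drawn triple on the left and double on the right. On the right, B6 carries two chlorine atoms, and C3 carries Cl2 and its hydrogen. The one changed group is the substituent on C1: trifluoromethyl in one member, isopropyl in the other. On both sides of each reaction it sits directly on C1, an atom whose bonds change, and on the right it shares C1 with B6.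

A difference of 1.0 kcal/mol or less is too close to call; above that, the lower reaction energy is the more negative or less positive one; one definition serves both members: right-hand side less left-hand side, taken between the separate, relaxed molecules of the two sides; the reaction energies compared are electronic ones, for the gas phase; reactants and products keep the structures optimised at B3LYP-D3(BJ)/def2-SVP, at whichever level their energy is computed. The trifluoromethyl member has a reaction energy of -19.7 kcal/mol at B3LYP/def2-SVP, the isopropyl member one of -10.9 kcal/mol: a difference of 8.8 kcal/mol, and the trifluoromethyl member lies lower. The reaction energies at B3LYP-D3(BJ)/def2-SVP are -25.7 kcal/mol (the trifluoromethyl member) and -18.8 kcal/mol (the isopropyl member); the two differ by 6.9 kcal/mol, with the trifluoromethyl member the lower. The difference, the isopropyl member's reaction energy less the trifluoromethyl member's, is what a formal exchange would cost or give: the isopropyl member's reaction forwards together with the trifluoromethyl member's backwards. As the level changes, the trifluoromethyl member's reaction energy shifts by -6.0 kcal/mol, the isopropyl member's by -7.9 kcal/mol: the difference goes from +8.8 kcal/mol to +6.9 kcal/mol, a change of 1.9 kcal/mol. Within the class (52 counted pairs from 61 reactions), signs aside, the median is 7.7 kcal/mol for a reaction energy's shift and 0.5 kcal/mol for a difference's change, and 1.5 kcal/mol bounds the change in eight pairs out of ten; for the 28 pairs that can be ranked at B3LYP/def2-SVP, the ranking at B3LYP-D3(BJ)/def2-SVP is the same in 24, reversed in none and too close to call in 4; this pair is one of the pairs counted for the class. For a pair of the class that was not counted, carry the difference at B3LYP/def2-SVP over unchanged; eight times out of ten the difference at B3LYP-D3(BJ)/def2-SVP lies within 1.5 kcal/mol of that; in 24 of the 28 ranked pairs the lower member stays the same; for a single reaction energy the median shift is 7.7 kcal/mol: at least twice a difference's 0.5 kcal/mol; agreement between the two settings is counted; the accuracy of either level is a separate matter. This pair's own difference changes by 1.9 kcal/mol between the two settings, outside the rule's 1.5 kcal/mol; the trifluoromethyl member stays the lower member, at B3LYP/def2-SVP and at B3LYP-D3(BJ)/def2-SVP.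

How often such an estimate holds was counted on some computed cases of the class; for further cases it may hold less often.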